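`Br[C:9]([CH:4]=[CH2:6])=[CH2:8].COC(=O)[CH:1]=[O:3]`

On the diene `[CH2:6]=[CH:4][C:9](=[CH2:8])Br` the reacting ends are two methylene carbons, C8 and C6. C8 is bonded to C9, and C9 carries the bromine. C6 is bonded to C4, which carries one hydrogen. On the other side stands an aldehyde, with one hydrogen and one varying group on the carbonyl carbon C1, while the oxygen O3 is bonded to C1 alone. The diene is the same in all seven members; the one change sits on C1.

Which bonds change? The methoxycarbonyl member serves as the example: `Br[C:9]([CH:4]=[CH2:6])=[CH2:8].COC(=O)[CH:1]=[O:3]>>COC(=O)[C@H:1]1[CH2:8][C:9](Br)=[CH:4][CH2:6][O:3]1`. Two bonds form, C8-C1 and C6-O3. C9-C4 rises to a double bond. C8-C9 drops to a single bond, C4-C6 drops to a single bond, and C1-O3 drops to a single bond. At the transition state the reacting atoms form a ring of six atoms. The product is a six-membered ring holding one oxygen, O3, and one double bond, between C9 and C4.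

What differs from member to member? Only the group on C1, which in the product stands on the ring carbon between O3 and C8. In every member that group is bonded to C1 through a carbon, and the members fall into two sets by what this carbon carries. In one set it carries fluorine or oxygen: three fluorines in the trifluoromethyl member (`O=CC(F)(F)F`), a double bond to one oxygen and a single bond to another in the methoxycarbonyl member (`COC(=O)C=O`), and one oxygen in the methoxymethyl member (`COCC=O`). In the other set it carries only carbon and hydrogen: the methyl member (`CC=O`), the ethyl member (`CCC=O`), the isopropyl member (`CC(C)C=O`) and the cyclopropyl member (`O=CC1CC1`), where this carbon belongs to a three-membered ring.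

What might the group on C1 do to the barrier? The forecaster reasoned that the diene would be the electron-rich partner and the aldehyde the electron-poor one. The forecaster expected that the barrier would depend mainly on how electrophilic C1 would be. The forecaster argued that a group pulling electron density away from C1 would lower the barrier and that a group pushing density in would raise it. The forecaster judged that the trifluoromethyl group would pull hardest and would give the lowest barrier. The forecaster expected that the ester group would come next, with conjugation helping its pull. The forecaster thought that the methoxymethyl group would withdraw weakly through its methylene and that it would stand below the plain alkyl groups. The forecaster reasoned that methyl, ethyl and isopropyl would be mild donors of growing strength and that their barriers would rise in that order. The forecaster expected that the cyclopropyl ring would push density into C1 like a weak alkene and that its barrier would be the highest of the seven.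

Energies come next. Unless something else is named, an energy here is an electronic energy at ωB97M-V/def2-TZVP on geometries from B3LYP-D3(BJ)/def2-SVP in the gas phase, and a barrier is counted from the separated molecules.

The first quantity is the energy of the whole change, from the two separate molecules to the ring. In rising order of the reaction energy in electronic energy between the separate, relaxed molecules of the two sides at ωB97M-V/def2-TZVP//B3LYP-D3(BJ)/def2-SVP in the gas phase: the trifluoromethyl member, -36.6 kcal/mol; the methoxycarbonyl member, -33.3 kcal/mol; the methoxymethyl member, -30.5 kcal/mol; the methyl member, -28.6 kcal/mol, and the isopropyl member, -28.5 kcal/mol, and the ethyl member, -28.3 kcal/mol, about the same; the cyclopropyl member, -25.8 kcal/mol.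

Can a line be drawn through these values and the barriers? Across the series the barrier in electronic energy above the separated molecules at ωB97M-V/def2-TZVP//B3LYP-D3(BJ)/def2-SVP in the gas phase goes up as the reaction energy in electronic energy between the separate, relaxed molecules of the two sides at ωB97M-V/def2-TZVP//B3LYP-D3(BJ)/def2-SVP in the gas phase goes up. In numbers, a line through the 7 members gives the barrier in electronic energy above the separated molecules at ωB97M-V/def2-TZVP//B3LYP-D3(BJ)/def2-SVP in the gas phase a slope of 1.1 kcal/mol per kcal/mol against the reaction energy in electronic energy between the separate, relaxed molecules of the two sides at ωB97M-V/def2-TZVP//B3LYP-D3(BJ)/def2-SVP in the gas phase, with r squared 0.89 and a scatter of 1.3 kcal/mol.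

How well does such a line place a member that it has never seen? A test holds one member back and draws the line through the others. A line against the reaction energy in electronic energy between the separate, relaxed molecules of the two sides at ωB97M-V/def2-TZVP//B3LYP-D3(BJ)/def2-SVP in the gas phase that was fitted without the trifluoromethyl member puts the barrier in electronic energy above the separated molecules at ωB97M-V/def2-TZVP//B3LYP-D3(BJ)/def2-SVP in the gas phase of that member at 12.6 kcal/mol, which came out 4.7 kcal/mol too low.

How high are the barriers themselves? The blind forecast that the barriers would rise in the order the trifluoromethyl member, the methoxycarbonyl member, the methoxymethyl member, the methyl member, the ethyl member, the isopropyl member and the cyclopropyl member holds as far as the calculation tells them apart: in rising order of the barrier in electronic energy above the separated molecules at ωB97M-V/def2-TZVP//B3LYP-D3(BJ)/def2-SVP in the gas phase: the methoxycarbonyl member, 17.2 kcal/mol, and the trifluoromethyl member, 17.3 kcal/mol, about the same; the methoxymethyl member, 20.9 kcal/mol; the isopropyl member, 24.9 kcal/mol, and the ethyl member, 25.4 kcal/mol, and the methyl member, 25.5 kcal/mol, about the same; the cyclopropyl member, 27.2 kcal/mol. The whole series spans a range of 10.0 kcal/mol between the lowest and the highest value of the barrier in electronic energy above the separated molecules at ωB97M-V/def2-TZVP//B3LYP-D3(BJ)/def2-SVP in the gas phase in the series. Beside that stands a range of 11.4 kcal/mol between the lowest and the highest value of the barrier in electronic energy above the separated molecules at B3LYP-D3(BJ)/def2-SVP in the gas phase in the series.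

Does the reaction energy go along with the barrier here?

Among the seven members, in every pair that differs in both, the lower barrier in electronic energy above the separated molecules at ωB97M-V/def2-TZVP//B3LYP-D3(BJ)/def2-SVP in the gas phase goes with the lower reaction energy between the separate, relaxed molecules of the two sides.

Now the transition states and their bond orders. Bond orders are Wiberg bond orders in the IAO basis, at B3LYP-D3(BJ)/def2-SVP.

How far have the two forming bonds come? The two forming bonds have made 43% of their change in bond order on average at the transition state of the cyclopropyl member, and the transition state of the cyclopropyl member is central. The two forming bonds have made 38% of their change in bond order on average at the transition state of the trifluoromethyl member, and the transition state of the trifluoromethyl member is early.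

How evenly do the two bonds change? In rising order of the synchronicity at the transition state: the trifluoromethyl member, 0.74; the methoxymethyl member, 0.85, and the methyl member, 0.87, and the cyclopropyl member, 0.89, and the isopropyl member, 0.89, and the methoxycarbonyl member, 0.89, and the ethyl member, 0.90, about the same. The optimised structures have lengths of 2.07 Å for C8-C1 and 2.02 Å for C6-O3 at the transition state of the methoxycarbonyl member and lengths of 2.01 Å for C8-C1 and 2.17 Å for C6-O3 at the transition state of the trifluoromethyl member. At the transition state of the trifluoromethyl member, C8-C1 is further along than C6-O3.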